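Student: What has to happen to the bonds in `C[O:5][C@@:1]1(COC(F)(F)F)[N:2]=[N:3]1>>C[O:5][C:1]COC(F)(F)F.[N:2]#[N:3]`, and how high is the barrier of that step?

Tutor: Two bonds have to break, C1-N2 and C1-N3, and both of them start from the same carbon. As drawn, from left to right, this step is a loss of dinitrogen from a diazirine to a carbene. Between atoms that were apart the step makes no bond at all, so this account is about what breaks and what stays.

Look at the reactant first. It has one ring, of three atoms: C1, N2 and N3. N2 and N3 are joined to each other by a double bond, and each of them is joined to C1 by a single bond. Neither nitrogen carries anything else, no hydrogen and no group. C1 is the one carbon of the ring, and it has two substituents outside the ring. One is a methoxy group, bonded through its oxygen, O5. The other is a chain: a methylene carbon, then an ether oxygen, then the trifluoromethyl group with its three fluorines. No atom is drawn with a formal charge.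

Now the change. With C1-N2 and C1-N3 broken, the ring is gone, and one molecule on the left gives two on the right. N2 and N3 leave as a molecule of their own, and N2-N3, drawn double in the ring, is drawn triple there. The methyl group on O5 and the whole chain are drawn unchanged. In the open-chain product C1 bears just two bonds, one to O5 and one to the methylene carbon, and it is the carbene carbon.

Counted from the reactant at its lowest located minimum: electronic energies, gas phase, geometries from B3LYP-D3(BJ)/def2-SVP throughout. The barrier of this step: 25.2 kcal/mol at B3LYP/def2-SVP; 24.3 kcal/mol at B3LYP-D3(BJ)/def2-SVP; the move, -0.9 kcal/mol. The 56 steps of its class computed alike show -0.2 kcal/mol in the median for that change, eight of ten between -0.9 kcal/mol and +0.7 kcal/mol: this step lies at the lower edge of that span. Between B3LYP/def2-SVP and B3LYP-D3(BJ)/def2-SVP the class's median move is small, -0.2 kcal/mol: on a next step of this class computed alike it is the allowance that counts: 0.9 kcal/mol around the barrier at B3LYP/def2-SVP with the median added, as in eight of ten or more of these steps. For this step the sum is 25.0 kcal/mol and the barrier at B3LYP-D3(BJ)/def2-SVP 24.3 kcal/mol: 0.7 kcal/mol apart, within the allowance; without the median added the miss is 0.9 kcal/mol; this step is itself among the 56 steps counted.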